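`[cH:8]1ccc[c:10]([c:1]1-[c:11]1[cH:2]c(F)cc[c:12]1[O:5]C)/[CH:3]=[N:7]/NC[C@@H]1CNC[C@@H](C1)C(=O)O`

Every bond stays in place across this step: both benzene rings, the C3-N7 double bond, and the chain running from N7 to the piperidine ring with its carboxylic acid group. The start and the end carry the same drawing.

`[cH:8]1ccc[c:10]([c:1]1-[c:11]1[cH:2]c(F)cc[c:12]1[O:5]C)/[CH:3]=[N:7]/NC[C@@H]1CNC[C@@H](C1)C(=O)O`

The moving part is C11-C1, the bond between the ring bearing the methoxy group and fluorine and the ring bearing C3. No bond forms or breaks: this is a biaryl-type turn through the plane. Around C11-C1, C10 bears an alkene or imine carbon, C8 bears a hydrogen, C12 bears a methoxy group and C2 bears a hydrogen. The neural network potential OrbMol v2 gave both geometries and energies.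

The forecaster, seeing only the drawing and the motion, read a biaryl with a single ortho group on each ring, the methoxy oxygen O5 on C12 and the imine carbon C3 on C10, while H2 and H8 held the other ortho positions. The start was expected to be strongly twisted, as O5 and C3 both repelled the opposite ring, though some conjugation across the bond pulled back from a perpendicular arrangement. The forecaster took this path as the favourable crossing, with the two bulky groups passing on opposite sides, which left O5 against H8 and C3 with its H3 against H2 in the flat form. The oxygen contact looked modest, as the oxygen is small and its methyl points away from the bond, while the imine carbon looked like the harder clash, eased if that group rotated out of its ring plane at some cost in conjugation. The forecaster also let the rings and the central bond bend and stretch, splaying C3 and O5 outward, and charged a moderate price at each edge after that relaxation. The remote amino acid tail received little weight unless it shifted during the scan.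

The calculation follows the crossing the forecaster chose. In the flat form C12 lines up with C8, and C2 with C10. The zero is the starting form, in gas-phase electronic energy. The turn carries a 15.9 kcal/mol barrier. The barrier is that of one starting conformer. The guess for the barrier, 11.0 kcal/mol, was 4.9 kcal/mol too low.

The geometry comes next. The angle between the two ring planes is about 65° in the starting form, 7° at the top of the barrier and about 70° in the final form. For the twist at the start the guess was 60°, about 5° too narrow. At the top of the barrier the torsion angle C12-C11-C1-C10 comes to 172°. At the top of the barrier, where C12 meets C8, O5···H8 is down to 1.96 Å. Where C2 passes C10, H2···H3 closes to 1.98 Å at the top of the barrier. A turn about C10-C3 comes with the motion. At the top of the barrier C11-C1 measures 1.51 Å; it is 1.49 Å in the starting form and 1.49 Å in the final form. The angle C11-C1-C8 goes from 118° in the starting form to 121° at the top of the barrier and to 119° in the final form. The potential imitates ωB97M-V in def2-TZVPD. End minus start comes to 0.9 kcal/mol, and the two count as level. A second flat form, C12 beside C10, was left out.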